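Start with what is on the drawing. The nitrone `C=C/[CH:5]=[N+:9](/C)[O-:2]` has a vinyl group on its carbon C5 and a methyl group on its nitrogen N9, and its oxygen O2 carries no substituent. The alkyne `CCC[C:1]#[C:3]C` has a methyl group on C3 and a propyl group on C1. Each end of the triple bond therefore carries one plain alkyl group, and the two groups differ only in chain length.

The practical question is which alkyne carbon ends up bonded to oxygen. C5 and O2 must each pick up one carbon of the triple bond, so a five-membered ring closes through C5, N9, O2, C1 and C3. There are two ways to do this, and they give two isomers. Path 1 is drawn as `C=C/[CH:5]=[N+:9](/C)[O-:2].CCC[C:1]#[C:3]C>>C=C[C@@H:5]1[N:9](C)[O:2][C:1](CCC)=[C:3]1C`. Here C5-C3 forms and O2-C1 forms. The product `C=C[C@H]1C(C)=C(CCC)ON1C` has the methyl-bearing carbon joined to the vinyl-bearing ring carbon, and the propyl-bearing carbon joined to oxygen. Path 2 is drawn as `C=C/[CH:5]=[N+:9](/C)[O-:2].CCC[C:1]#[C:3]C>>C=C[C@H:5]1[N:9](C)[O:2][C:3](C)=[C:1]1CCC`. Here C5-C1 forms and O2-C3 forms. The product `C=C[C@@H:5]1[C:1](CCC)=[C:3](C)[O:2][N:9]1C` has those two alkyl groups swapped. On either path two bonds form, C5-N9 drops to a single bond, and the triple bond between C1 and C3 becomes a double bond.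

The forecaster reasoned that methyl and propyl would act almost alike on C1 and C3. It judged that the vinyl group on C5 would count the same on both paths. The forecaster thought that C5 would be the tighter end of the nitrone and that O2 would be the open end. It argued that the propyl-bearing C1 should sit slightly better at O2. The forecaster reasoned that a propyl group would still present almost the same first atom as a methyl group. The forecaster expected that path 1 would have a slight edge and that the two barriers would be effectively the same.

For the energies, unless the sentence names something else, read every energy as electronic energy at ωB97M-V/def2-TZVP on geometries from B3LYP-D3(BJ)/def2-SVP in the gas phase and every barrier as measured from the separated molecules. The blind forecast that the two barriers would come out about the same holds: the barrier in electronic energy above the separated molecules at ωB97M-V/def2-TZVP//B3LYP-D3(BJ)/def2-SVP in the gas phase on path 1, 16.1 kcal/mol, and that on path 2, 15.5 kcal/mol, are about the same. Put as a gap, the barrier in electronic energy above the separated molecules at ωB97M-V/def2-TZVP//B3LYP-D3(BJ)/def2-SVP in the gas phase of path 2 and that of path 1 lie 0.6 kcal/mol apart, which counts as about the same. Path 2 and path 1 lie too close to name a winner.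

Both paths end in a five-membered ring, and the next thing to ask is what the whole change delivers. For the two isomers, the reaction energy in electronic energy between the separate, relaxed molecules of the two sides at ωB97M-V/def2-TZVP//B3LYP-D3(BJ)/def2-SVP in the gas phase on path 1, -45.7 kcal/mol, and that on path 2, -45.2 kcal/mol, are about the same.

What do the transition states look like? At each one the reacting atoms form a ring of five atoms. Two terms need fixing here: by bond order is meant the Wiberg bond order in the IAO basis, by charge the IAO charge, at B3LYP-D3(BJ)/def2-SVP. As for the position along the path, the transition state is early in both paths. Looking at the new bonds of path 1, O2-C1 and C5-C3 are about equally far along at the transition state of path 1. Across the pair, the two paths are about the same in the mean share of their change in bond order that the two forming bonds have made, the charge on C5, the charge on O2 and the synchronicity, all at the transition state.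

The alkyne carbons are where the labels swap, so they are worth reading one at a time. On path 1, C3 is the carbon bonding to C5 and shows a charge of -0.11 e on C3 at the transition state of path 1, while C1 is the carbon bonding to O2 and shows a charge of 0.02 e on C1. On path 2, C1 is the carbon bonding to C5 and shows a charge of -0.11 e on C1 at the transition state of path 2, while C3 is the carbon bonding to O2 and shows a charge of 0.02 e on C3.

One look back at the barriers remains: the barrier in electronic energy above the separated molecules at B3LYP-D3(BJ)/def2-SVP in the gas phase on path 1, 12.4 kcal/mol, and that on path 2, 11.8 kcal/mol, are about the same.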